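`C/[N:5]=[C:9](C)/[CH:2]=[C:4](/C)[O:1][C:7](=O)C1CC1`

Start from the drawing: a methyl group sits on N5, and C7 is the carbonyl carbon of an acyl group carrying a cyclopropyl ring: `C/[N:5]=[C:9](C)/[CH:2]=[C:4](/C)[O:1][C:7](=O)C1CC1>>C[N:5](/[C:9](C)=[CH:2]\[C:4](C)=[O:1])[C:7](=O)C1CC1`. The step drawn here, read from left to right, is a 1,5-shift of an acyl group from oxygen to nitrogen.

Left side: an enol ester and an imine in one open chain. O1 links C7 to C4, C4 is double-bonded to C2, C2 is joined by a single bond to C9, and C9 is double-bonded to N5, the imine nitrogen. C4 and C9 each carry a methyl group, and C2 is the one chain carbon with a hydrogen on it. Right side: again one open chain, now with a ketone at one end and an amide at the other. C4 is the ketone carbon, with O1 as its oxygen, and N5 is the amide nitrogen. The alkene C9-C2 stands between the amide nitrogen and the ketone carbon.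

One bond forms and one breaks: N5-C7 is the new bond, and O1-C7 is lost. C7 is an ester carbon on the left and an amide carbon on the right. Along the chain, N5-C9 drops to a single bond, C9-C2 rises to a double bond, C2-C4 drops to a single bond, and C4-O1 rises to a double bond. Every atom on both sides has a formal charge of zero.

Geometries, harmonic frequencies and energies are all computed at B3LYP-D3(BJ)/def2-SVP in the gas phase; both reaction energies are differences between the reactant and the product, each at its lowest located minimum, product side less reactant side; throughout this class one molecule becomes another; 298.15 K, every species an ideal gas at 1 atm. This step's reaction energy is -12.0 kcal/mol in electronic energy and -11.0 kcal/mol in free energy: a correction of +1.0 kcal/mol. The entropy term alone comes to +0.5 kcal/mol: as many molecules leave as entered, and what changes is mostly vibration; the rest of the correction, +0.5 kcal/mol, is zero-point energy and thermal enthalpy. Over 14,077 computed steps of every class in which one molecule becomes another (up to 26 non-hydrogen atoms), the corrections centre on a median of 0.0 kcal/mol, with four in five between -1.7 kcal/mol and +2.8 kcal/mol; a step of an unknown class can go by its electronic reaction energy alone, give or take 2.8 kcal/mol. Within the class, over 156 counted steps, the correction has its median at +1.4 kcal/mol; +0.5 kcal/mol to +2.4 kcal/mol holds four of five; the step told here stands inside that range. The finer rule puts the reaction energy in free energy of a further step of the class at its electronic reaction energy plus 1.4 kcal/mol, margin 1.0 kcal/mol (how far that range reaches from its median); such a margin covers the correction alone and says nothing of how accurate either reaction energy is. On this step the coarser rule adds nothing: -12.0 kcal/mol against -11.0 kcal/mol computed, 1.0 kcal/mol apart, inside the coarser rule's margin of 2.8 kcal/mol. Worked with the class's median, -12.0 kcal/mol plus 1.4 kcal/mol comes to -10.6 kcal/mol, 0.4 kcal/mol from the computed -11.0 kcal/mol, inside the class's margin of 1.0 kcal/mol; of the two the class's rule lands nearer.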